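What happens, bond by bond and in energy, in the step `CC(=O)/[CH:9]=[N+:7](\C)[CH2-:5].C[N:4]=[CH2:8]>>CC(=O)[C@@H:9]1[N:7](C)[CH2:5][N:4](C)[CH2:8]1`?

C9 bears an acetyl group, N7 a methyl group and C5 two hydrogens; in the other molecule, N4 bears a methyl group and C8 two hydrogens. Partner A is `[CH2-:5]/[N+:7](C)=[CH:9]/C(C)=O`, which bears C5, N7 and C9, and partner B is `[CH2:8]=[N:4]C`, which bears N4 and C8. The step drawn here, read from left to right, is a 1,3-dipolar cycloaddition of an azomethine ylide to an imine.

Two bonds form, C9-C8 and C5-N4. C8-N4 and C9-N7 each drop to a single bond. The product is a five-membered ring. What is open can be put as questions. How many stages does the path have? How far has each new bond come at the transition state? Which partner gives electrons, and what does it cost to bend each partner into shape?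

The path has a single stage. The transition state has an endo shape, with the acetyl carbonyl group s-cis to the C9-N7 double bond, and a single imaginary frequency of 335i cm-1. The optimised structure has C9-C8 at 2.44 Å and C5-N4 at 2.06 Å at the transition state. The ring then ends up with C9-C8 measuring 1.55 Å at the product end of the path and C5-N4 measuring 1.48 Å.

How far has the bonding come? The charges are IAO charges and the bond orders are of Wiberg's kind, in the IAO basis, at B3LYP-D3(BJ)/def2-SVP. The bond order of C5-N4 at the transition state, 0.38, is larger than that of C9-C8, 0.27. Within the partners, the calculation has a C8-N4 bond order of 1.62 at the transition state and a C5-N7 bond order of 1.39. In terms of progress, C9-C8 stands at 26% of its change in bond order, and C5-N4 stands at 37% of its change in bond order. The two forming bonds have made 31% of their change in bond order on average. This is an early transition state.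

Now the flow of electrons. Partner A has given up 0.07 e of charge at the transition state, and partner B has taken up 0.07 e of charge at the transition state. On the orbital side, the gap from the HOMO of partner B to the LUMO of partner A at B3LYP-D3(BJ)/def2-SVP, 5.4 eV, is larger than the gap from the HOMO of partner A to the LUMO of partner B at B3LYP-D3(BJ)/def2-SVP, 5.0 eV.

The energies come next. Here the level is B3LYP-D3(BJ)/def2-TZVP//B3LYP-D3(BJ)/def2-SVP in the gas phase, energies are told in electronic energy and a barrier is measured from the separated molecules, save where something else is named. What does the bending cost? The electronic distortion energy of partner B at B3LYP-D3(BJ)/def2-SVP in the gas phase, 4.2 kcal/mol, is smaller than that of partner A, 10.9 kcal/mol. Set against this stands an electronic interaction energy of -14.9 kcal/mol between the two distorted partners at the transition state at B3LYP-D3(BJ)/def2-SVP in the gas phase.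

How high is the climb from the two partners? The calculation gives a 3.3 kcal/mol barrier above the separated molecules, in electronic energy at B3LYP-D3(BJ)/def2-TZVP//B3LYP-D3(BJ)/def2-SVP in the gas phase.

Where does the step end? The computed path ends at a -38.9 kcal/mol reaction energy between the separate, relaxed molecules of the two sides, in electronic energy at B3LYP-D3(BJ)/def2-TZVP//B3LYP-D3(BJ)/def2-SVP in the gas phase. B3LYP-D3(BJ)/def2-TZVP puts this step's reaction energy too high: on the same geometries ωB97M-V/def2-TZVP gives -52.1 kcal/mol.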